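`Br[C:7]#[N+:5][O-:3].O=C(C(F)(F)F)[C:4]1=[CH:9]CCC1`

What does a vinyl group in place of the bromine on C7 do to the barrier of this ring closure, and to its transition state? The bromo member is drawn as `Br[C:7]#[N+:5][O-:3].O=C(C(F)(F)F)[C:4]1=[CH:9]CCC1>>O=C(C(F)(F)F)[C@@:4]12CCC[C@@H:9]1[C:7](Br)=[N:5][O:3]2`. The vinyl member starts from `C=CC#[N+][O-]`, meets the same partner, `O=C(C1=CCCC1)C(F)(F)F`, and gives `C=CC1=NO[C@@]2(C(=O)C(F)(F)F)CCC[C@@H]12`.

Read the drawings forward. In each of the two varied reactants, C7 is bonded to N5 and N5 to O3, with a formal positive charge on N5 and a formal negative charge on O3. In the partner, C4 and C9 share the double bond of a five-membered ring of carbon atoms, and C4 also bears the trifluoroacetyl group. Two bonds form, C7-C9 and O3-C4, so a new ring of five atoms closes through C7, N5, O3, C4 and C9. C9-C4 drops to a single bond, and C7-N5 goes from the triple bond drawn to a double bond. The change sits on C7, an atom that gains a bond, and nothing else differs between the two reactions.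

Three things are open. How high is the barrier in each member? What does each transition state look like? Where does each step end?

Energies need a convention: unless something else is named, an energy here is an electronic energy at ωB97M-V/def2-TZVP on geometries from B3LYP-D3(BJ)/def2-SVP in the gas phase and a barrier is counted from the separated molecules. For the exchange on C7, from the bromo member to the vinyl member the barrier in electronic energy above the separated molecules at ωB97M-V/def2-TZVP//B3LYP-D3(BJ)/def2-SVP in the gas phase goes up by 2.4 kcal/mol, from 7.6 kcal/mol to 10.0 kcal/mol.

Now the transition states, one member beside the other. By bond order is meant the Wiberg bond order in the IAO basis, by charge the IAO charge, at B3LYP-D3(BJ)/def2-SVP. The transition state is early in both members.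

The group stands on C7. The bond to ask about next is C7-C9, then O3-C4, which starts from the other end of the chain through N5. Of the two new bonds in the vinyl member, which has come further? In the calculation, C7-C9 is further along than O3-C4 at the transition state of the vinyl member. Across the pair, the two members are about the same in the share of its change in bond order that C7-C9 has made, the share of its change in bond order that O3-C4 has made, the charge on O3, the charge on C9 and the charge on C4, all at the transition state.

The atom that carries the change is C7, and its charge is the next thing to read. The charge on C7 at the transition state of the vinyl member, 0.04 e, is more positive than that at the transition state of the bromo member, -0.12 e.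

Where does each step end? Both products hold the new ring, with C7 keeping its group and joined to N5 by a double bond. The reaction energy in electronic energy between the separate, relaxed molecules of the two sides at ωB97M-V/def2-TZVP//B3LYP-D3(BJ)/def2-SVP in the gas phase for the bromo member, -56.0 kcal/mol, is lower than that for the vinyl member, -48.0 kcal/mol.

How high are the two barriers with the method that supplied the geometries? The barrier in electronic energy above the separated molecules at B3LYP-D3(BJ)/def2-SVP in the gas phase for the bromo member, 1.7 kcal/mol, is lower than that for the vinyl member, 4.2 kcal/mol.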